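Let us begin with what the forecaster had in front of it: the structures, the list of bonds that change, the level, the medium and the question asked. It had no number from the calculation: no energy, no distance and no bond order. You can start from the same place, with the reaction as drawn: `[H]/N=[C:2](/C)[C:7](=C)[C:4](=C)[OH:8]>>[H]/N=[C:2](/C)[OH:8].C=[C:4]=[C:7]=C`.

What can you read off the drawing? On the left, C2 is an imine carbon that carries a methyl group. C2 is joined to C7, and C7 is joined to C4. C7 and C4 each carry a methylene end, and O8 is the hydroxyl oxygen on C4. On the right there are two molecules. C2 keeps its nitrogen and its methyl group and now bears the hydroxyl group, while the other four carbons make one chain of double bonds.

Which bonds must change? C2-O8 forms, C7-C2 breaks, C4-O8 breaks, and C4-C7 rises to a double bond. That is one bond formed and two broken, and one bond that gains order.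

How high should such a step be? The forecaster pictured O8 migrating from C4 to C2 around a ring of four atoms, with the bonds changing at once. It reasoned that a four-centre shift of this kind would have poor orbital overlap and would get little help from conjugation. It thought that the imine nitrogen would polarise C2 for the incoming oxygen lone pair. It also thought that the electron density on the oxygen would ease the new double bond between C4 and C7, but it judged that neither effect would be large enough to make the step easy. The forecaster expected the products to lie clearly above the reactant, and it reasoned that this would raise the barrier further. The forecaster inferred a figure for the barrier from these points.

And the transition state? The forecaster expected C7-C2 and C2-O8 both to be partial bonds there. It reasoned that the oxygen would have to approach C2 before the carbon-carbon bond could release. It assumed that all partners in a four-centre array would stay close, and it guessed a length for each of the two bonds on that ground. The forecaster concluded from the uphill balance and the simultaneous bond changes that the transition state would be central.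

Now to the calculation, and first to its terms. Barriers are counted from the minimum at the reactant end of the path; unless something else is named they are given in electronic energy, in the gas phase, at ωB97M-V/def2-TZVP//B3LYP-D3(BJ)/def2-SVP.

How high is the climb, then? The calculation gives a barrier in electronic energy above the minimum at the reactant end of the path at ωB97M-V/def2-TZVP//B3LYP-D3(BJ)/def2-SVP in the gas phase that comes to 99.2 kcal/mol. The blind forecast of 46.0 kcal/mol for the barrier in electronic energy above the minimum at the reactant end of the path at ωB97M-V/def2-TZVP//B3LYP-D3(BJ)/def2-SVP in the gas phase lies 53.2 kcal/mol under the calculated value.

And what does the step cost as a whole? It comes with a 33.5 kcal/mol reaction energy in electronic energy between the minima at the two ends of the path at ωB97M-V/def2-TZVP//B3LYP-D3(BJ)/def2-SVP in the gas phase.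

Take the carbon-carbon bond that breaks. The optimised structures have a C7-C2 distance of 1.51 Å at the reactant end of the path and a C7-C2 distance of 1.69 Å at the transition state. The forecast of 2.05 Å for C7-C2 is 0.36 Å longer than the calculated value.

What of the new bond to the oxygen? Along the path you meet a C2-O8 distance of 1.36 Å at the product end of the path and a C2-O8 distance of 1.56 Å at the transition state. The forecast of 1.98 Å for C2-O8 is 0.42 Å longer than the calculated value.

The oxygen's old bond comes with a C4-O8 distance of 1.37 Å at the reactant end of the path and a C4-O8 distance of 2.06 Å at the transition state.

How far has each bond come? The charges are IAO charges and the bond orders are of Wiberg's kind, in the IAO basis, at B3LYP-D3(BJ)/def2-SVP. In these terms you find a bond order of 0.70 for C2-O8 at the transition state and a bond order of 0.68 for C7-C2. The remaining pair carry a bond order of 0.30 for C4-O8 and a bond order of 1.32 for C4-C7.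

Now read those as progress. C2-O8 has covered 66% of the way to its product bond order, and C7-C2 has covered 32% of the way to its product bond order. C4-O8 has covered 71% of the way to its product bond order. At the transition state, C2-O8 is further along than C7-C2, and at the transition state, C7-C2 is less advanced than C4-O8. The path runs in one stage. The three forming and breaking bonds have made 56% of their change in bond order on average at the transition state. The blind forecast that the transition state would be central holds: the transition state is central.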